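What changes at the labelled atoms in the step `CC(=O)c1ccc([C:5]2=[C:2](Cl)[C:7](=O)[C:8](=[O:4])[N:9]2C)cc1>>CC(=O)c1ccc(/[C:5]([C:2](Cl)=[C:7]=O)=[N:9]\C)cc1.[C-:8]#[O+:4]`, and what barrier does the step carry?

In the reactant `CC(=O)c1ccc([C:5]2=[C:2](Cl)[C:7](=O)[C:8](=[O:4])[N:9]2C)cc1`, a five-membered ring of four carbons and one nitrogen bears a para-acetylphenyl group on C5, a chlorine on C2, a ketone oxygen on C7, the amide oxygen O4 on C8 and a methyl group on the ring nitrogen N9.

As drawn, from left to right, this step is a loss of carbon monoxide from a pyrrole-2,3-dione to an imidoylketene.

C5 and C2 share the one carbon-carbon double bond of the ring, and C7 and C8 are the two adjacent carbonyl carbons. Two bonds break: N9-C8 and C8-C7. Both are ring bonds at C8, and their breaking opens the ring and frees that carbon with O4 as a separate molecule. C8-O4 rises to a triple bond, drawn with a formal negative charge on C8 and a formal positive charge on O4. The small product is carbon monoxide, `[C-]#[O+]`. The other product is the open chain `C/[N:9]=[C:5](/[C:2](Cl)=[C:7]=O)c1ccc(C(C)=O)cc1`. In this chain, N9-C5 rises to a double bond, and N9 ends up with two neighbours, C5 and its methyl carbon. C2-C5 drops to a single bond. C7-C2 rises to a double bond, and C7 becomes the central carbon of the ketene unit, double-bonded to C2 on one side and to its oxygen on the other. C5, the imine carbon, bears the para-acetylphenyl group, and C2, the ketene end, bears the chlorine.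

Every structure stays as optimised in the gas phase; a solvent model changes the energy alone; the level is B3LYP-D3(BJ)/def2-SVP throughout, and the kind of energy is electronic; a barrier is counted from the reactant at its lowest located minimum.

This step's barrier is 50.4 kcal/mol in the gas phase and 55.7 kcal/mol in a conductor-like polarizable continuum model of acetonitrile; the shift with the change of medium is +5.3 kcal/mol.

With 245 steps of this class counted, the median of the shifts is +5.1 kcal/mol, and +4.0 kcal/mol to +6.0 kcal/mol is the span of eight in ten; this step, itself counted, lies within that span.

For a further step that belongs to this class, the barrier in the conductor-like model of acetonitrile is estimated as the one in the gas phase plus 5.1 kcal/mol; the margin that goes with the estimate is 1.1 kcal/mol, the span's greatest distance from the median; the margin speaks of the shift alone and leaves open whether the continuum model is right.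

This step's barrier by the rule is 50.4 kcal/mol plus 5.1 kcal/mol, which is 55.5 kcal/mol; computed in the conductor-like model of acetonitrile, the barrier is 55.7 kcal/mol, a distance of 0.2 kcal/mol, inside the margin; had nothing been added, 5.3 kcal/mol would lie between the two.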